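A: Take `C[S@@:6]([CH2:7][CH:2]=[CH2:4])=[N:8]C(=O)c1ccc(C(F)(F)F)cc1>>C[S:6][N:8](C(=O)c1ccc(C(F)(F)F)cc1)[CH2:4][CH:2]=[CH2:7]`. C4-N8 has to form and C7-S6 has to break.

B: Are those the only changes in the drawing?

A: Those two are the bonds drawn as made and lost. The chain of three carbons also changes: C4-C2 drops to a single bond and C2-C7 rises to a double bond, while outside the chain S6-N8 drops to a single bond. So the chain that hung from sulfur through C7 ends up hanging from nitrogen through C4.

B: And the rest of the molecule?

A: In the reactant, S6 carries the methyl group, the chain and N8. In the product, S6 carries the methyl group and N8 alone. N8 keeps its carbonyl group, with the ring and the trifluoromethyl group beyond it, and gains C4 as a third neighbour.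

B: What is the step called?

A: As drawn, from left to right, this step is a [2,3] rearrangement of an allyl sulfilimine to an N-allyl sulfenamide.

B: Where do the structures come from?

A: The saddle point and the minima on both sides were optimised at B3LYP-D3(BJ)/def2-SVP. Every other level here is a single point on those geometries.

B: Two things are open, then. How high is the barrier, and how far does its number differ from level to level?

A: For the convention, unless something else is named, an energy here is an electronic energy at B3LYP-D3(BJ)/def2-SVP in the gas phase, and a barrier is counted from the reactant at its lowest located minimum.

B: Take the shifts ahead of the barriers. What does B3LYP/def2-SVP do?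

A: In electronic energy in the gas phase, the change from B3LYP-D3(BJ)/def2-SVP to B3LYP/def2-SVP//B3LYP-D3(BJ)/def2-SVP raises the barrier, counted from the reactant at its lowest located minimum, by 1.6 kcal/mol.

B: And M06-2X/def2-TZVP?

A: In electronic energy in the gas phase, the change from B3LYP-D3(BJ)/def2-SVP to M06-2X/def2-TZVP//B3LYP-D3(BJ)/def2-SVP raises the barrier, counted from the reactant at its lowest located minimum, by 9.3 kcal/mol.

B: Now the barriers themselves, beginning at the level of the geometries.

A: The step has a 14.6 kcal/mol barrier in electronic energy above the reactant at its lowest located minimum at B3LYP-D3(BJ)/def2-SVP in the gas phase.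

B: And on the single points, in the same sequence?

A: The calculation gives a 16.2 kcal/mol barrier in electronic energy above the reactant at its lowest located minimum at B3LYP/def2-SVP//B3LYP-D3(BJ)/def2-SVP in the gas phase. The remaining level brings a 23.9 kcal/mol barrier in electronic energy above the reactant at its lowest located minimum at M06-2X/def2-TZVP//B3LYP-D3(BJ)/def2-SVP in the gas phase.

B: What separates the two ends of the step, `C=CC[S@](C)=NC(=O)c1ccc(C(F)(F)F)cc1` and `C=CCN(SC)C(=O)c1ccc(C(F)(F)F)cc1`?

A: The step comes with a reaction energy in electronic energy between the separate, relaxed molecules of the two sides at B3LYP-D3(BJ)/def2-SVP in the gas phase that comes to -20.9 kcal/mol. The first single point gives it as a reaction energy in electronic energy between the separate, relaxed molecules of the two sides at B3LYP/def2-SVP//B3LYP-D3(BJ)/def2-SVP in the gas phase that comes to -21.0 kcal/mol. The second has a reaction energy in electronic energy between the separate, relaxed molecules of the two sides at M06-2X/def2-TZVP//B3LYP-D3(BJ)/def2-SVP in the gas phase that comes to -14.7 kcal/mol.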